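Two bonds carry this case, and you can read them straight from `CC(C)[C:4]1=[CH:7][C@@:6](C)([C:1](C)=O)[CH:5]=[CH:8]1>>CC(C)[C:4]1=[CH:8][C@H:5]([C:1](C)=O)[C:6](C)=[CH:7]1`: C1-C5 forms and C1-C6 breaks. The step drawn here, read from left to right, is a [1,5]-sigmatropic shift of an acyl group around a cyclopentadiene ring.

What are you looking at on the left? The reactant is a ring of five carbon atoms with two carbon-carbon double bonds, and one ring carbon stands outside both of them. That ring carbon is C6, and it is quaternary: its four neighbours are C5, C7, a methyl group and C1. What is C1? It is the carbonyl carbon of an acetyl group, so the acyl group in this step is an acetyl group, held to the ring through C1 alone. Within the ring, C4 is double-bonded to C7, and C5 is double-bonded to C8.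

Which groups stand on the other ring atoms? C4 carries an isopropyl group, while C5, C7 and C8 each carry one hydrogen. C5, the atom that receives the acetyl group, is a direct ring neighbour of C6 and bears a hydrogen. The atom that gives up the acetyl group, C6, bears the methyl group.

Now look at the right-hand side. The product has the same ring of five carbon atoms, again with two carbon-carbon double bonds. C5 now has four neighbours of its own: C1, its hydrogen, C6 and C8. C6 keeps its methyl group, C7 keeps its hydrogen, and the isopropyl group stays on C4.

Where do the double bonds go? C6-C7 rises to a double bond and C8-C4 rises to a double bond, while C5-C8 drops to a single bond and C4-C7 drops to a single bond. Each end of the step is drawn with one stereocentre: C6 in the reactant, C5 in the product.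

How far a bond has come means the share that it has made of its change in Wiberg bond order between the path's two ends; energies are electronic, at B3LYP-D3(BJ)/def2-SVP, in the gas phase, counted from the minimum at the reactant end of the path. The step has a barrier of 22.6 kcal/mol and a reaction energy of -3.2 kcal/mol. The saddle point has C1-C5 at 1.95 Å (bond order 0.40) and C1-C6 at 1.97 Å (bond order 0.39). On the mean the two forming and breaking bonds have come 50% of their way at the saddle point; the 97 steps of its class computed alike show a median of 50%, eight of ten between 48% and 52%: this step lies inside that span. These steps split at their median reaction energy, -1.7 kcal/mol: the half with the lower reaction energies has its saddle points at a median of 49%, the other half at 50%: within a point of each other: in this class the two halves do not part; this step is of the half with the lower reaction energies. Three classes computed alike, in the order of their median reaction energies, each with that median and with the median of how far the bonds have come at its saddle points: a Diels-Alder reaction, 3,859 steps: -34.9 kcal/mol, 35%; a [2+2] cycloaddition of two ketenes to a 4-alkylidene beta-lactone (the diketene type), 245 steps: -30.7 kcal/mol, 33%; this step's class, 97 steps: -1.7 kcal/mol, 50%. On a next step of this step's class allow for 2 points to either side of the class's median: eight of ten or more of its steps lie within that.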